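`C[C:8](=[CH2:6])[C-:3](F)[N+:7](C)=[CH2:5]>>C[C:8]1=[C:3](F)[N:7](C)[CH2:5][CH2:6]1`

`CCC[C-:3]([C:8](C)=[CH2:6])[N+:7](C)=[CH2:5]>>CCC[C:3]1=[C:8](C)[CH2:6][CH2:5][N:7]1C`

The two reactions drawn here belong to one class: read from left to right, each is a 1,5-electrocyclisation of a C-vinyl azomethine ylide.

The reacting framework is the same in the fluoro member and the propyl member. Each reactant holds a chain of five atoms, C6, C8, C3, N7 and C5, with methylene ends at C5 and C6. N7 carries a methyl group and a formal positive charge and is double-bonded to C5. C3 carries the formal negative charge. C8 carries a methyl group and is double-bonded to C6. In both reactions the drawing shows one new bond, C5-C6, which closes the chain into a ring, and no bond breaks. In the same step N7-C5 drops to a single bond, C8-C6 drops to a single bond, and C3-C8 rises to a double bond. Each product is a neutral five-membered ring with one nitrogen atom, and its ring double bond joins C3 and C8. The one group that is changed stands on C3: a fluorine atom in the fluoro member, a propyl chain in the propyl member. C3 takes on no new neighbour. It is bonded to N7 and C8, the atoms next to the two ends of the new bond, and it is itself one end of C3-C8. The group stays on C3 in each product.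

The barriers are given in electronic energy, in the gas phase; each structure is the one optimised at B3LYP-D3(BJ)/def2-SVP, whatever the level of its energy; for either member a barrier is the height above the reactant at its lowest located minimum; no lower barrier is named where the two lie within 1.0 kcal/mol. The barriers at M06-2X/def2-TZVP are 7.5 kcal/mol for the fluoro member and 10.0 kcal/mol for the propyl member; the gap is 2.5 kcal/mol, and the lower barrier is the fluoro member's. The fluoro member's barrier stands at 5.9 kcal/mol and the propyl member's at 8.2 kcal/mol at ωB97M-V/def2-TZVP: the two lie 2.3 kcal/mol apart, and the fluoro member has the lower barrier. Set against M06-2X/def2-TZVP, ωB97M-V/def2-TZVP moves the fluoro member's barrier by -1.6 kcal/mol and the propyl member's by -1.8 kcal/mol: the gap (the propyl member's barrier less the fluoro member's) goes from +2.5 kcal/mol to +2.3 kcal/mol and so moves by 0.2 kcal/mol. Among 169 counted pairs that 127 reactions of the class form, the median size of a barrier's move is 1.6 kcal/mol, that of a gap's move 0.2 kcal/mol; 0.6 kcal/mol or less is the move of eight gaps in ten; where the gap is called at M06-2X/def2-TZVP, in 84 pairs, the order holds at ωB97M-V/def2-TZVP in 72, turns in none and is too close to call in 12; this pair is one of those counted. Where a further pair of the class comes in, the estimate of the gap at ωB97M-V/def2-TZVP is the gap at M06-2X/def2-TZVP, to within 0.6 kcal/mol in eight cases of ten; against a gap's 0.2 kcal/mol, a barrier's own median move is 1.6 kcal/mol: twice as much or more; these numbers leave aside how near either level comes to the truth. Here the gap moves by 0.2 kcal/mol, which is within the allowance of 0.6 kcal/mol; the fluoro member has the lower barrier at M06-2X/def2-TZVP and at ωB97M-V/def2-TZVP alike: the order holds.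

How often such an estimate holds was counted on some computed cases of the class; for further cases it may hold less often.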